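The reactant `CCO[C:6]1=[C:1](Cl)[C:10](=[O:3])[C:8](=[O:2])[O:5]1` is a five-membered ring that holds one oxygen atom. C8 carries the carbonyl oxygen O2 and sits between the ring oxygen O5 and C10, which carries the carbonyl oxygen O3. C1 bears chlorine, C6 bears the ethoxy group and is bonded to O5, and C1 and C6 share the ring double bond. The reaction as drawn is `CCO[C:6]1=[C:1](Cl)[C:10](=[O:3])[C:8](=[O:2])[O:5]1>>CCO[C:6]([C:1](Cl)=[C:10]=[O:3])=[O:5].[C-:8]#[O+:2]`. As drawn, from left to right, this step is a loss of carbon monoxide from a furan-2,3-dione to an alpha-oxoketene.

Two bonds break, O5-C8 and C8-C10, and C8 departs with O2 as carbon monoxide. In the remaining chain, O5-C6 rises to a double bond, C1-C6 drops to a single bond and C10-C1 rises to a double bond.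

From these structures the forecaster expected electron density to flow from O5 through C6 toward C1 and C10 as C8 left. It reasoned that the ethoxy group would make that push easier. The forecaster reasoned that two adjacent carbonyls in a small ring would repel each other and that losing one would bring relief. The forecaster expected the saddle point to carry a cost, since two sigma bonds would have to break before the triple bond of carbon monoxide had fully formed. On the reaction energy the forecaster judged that the products would gain that triple bond, an ester and a conjugated ketene, and it expected the step to run downhill.

As for the energies, the level is ωB97M-V/def2-TZVP//B3LYP-D3(BJ)/def2-SVP in the gas phase and the energies are given in electronic energy, unless something else is named; a barrier is counted from the reactant at its lowest located minimum. The calculation gives a barrier of 20.1 kcal/mol in electronic energy above the reactant at its lowest located minimum at ωB97M-V/def2-TZVP//B3LYP-D3(BJ)/def2-SVP in the gas phase. The blind forecast of 31.0 kcal/mol for the barrier in electronic energy above the reactant at its lowest located minimum at ωB97M-V/def2-TZVP//B3LYP-D3(BJ)/def2-SVP in the gas phase came out 10.9 kcal/mol too high.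

The first correction to this bare figure yields a barrier of 17.6 kcal/mol in electronic energy with zero-point energy above the reactant at its lowest located minimum at ωB97M-V/def2-TZVP//B3LYP-D3(BJ)/def2-SVP in the gas phase. Going from electronic energy to electronic energy with zero-point energy at B3LYP-D3(BJ)/def2-SVP in the gas phase lowers the barrier, counted from the reactant at its lowest located minimum, by 2.5 kcal/mol.

The enthalpy of activation is the heat content of the saddle point relative to the reactant, with zero-point and thermal energy included in both. The next entry is a barrier of 18.2 kcal/mol in enthalpy above the reactant at its lowest located minimum at ωB97M-V/def2-TZVP//B3LYP-D3(BJ)/def2-SVP in the gas phase. Going from electronic energy to enthalpy at B3LYP-D3(BJ)/def2-SVP in the gas phase lowers the barrier, counted from the reactant at its lowest located minimum, by 1.9 kcal/mol.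

The step then shows a barrier of 16.7 kcal/mol in free energy (harmonic, 1 atm) above the reactant at its lowest located minimum at ωB97M-V/def2-TZVP//B3LYP-D3(BJ)/def2-SVP in the gas phase. Going from electronic energy to free energy (harmonic, 1 atm) at B3LYP-D3(BJ)/def2-SVP in the gas phase lowers the barrier, counted from the reactant at its lowest located minimum, by 3.4 kcal/mol. The treatment of the low modes leads to a barrier of 16.9 kcal/mol in free energy (low modes after Grimme, 1 atm) above the reactant at its lowest located minimum at ωB97M-V/def2-TZVP//B3LYP-D3(BJ)/def2-SVP in the gas phase. A change of standard state gives a barrier of 16.7 kcal/mol in free energy (harmonic, 1 M) above the reactant at its lowest located minimum at ωB97M-V/def2-TZVP//B3LYP-D3(BJ)/def2-SVP in the gas phase and a barrier of 16.9 kcal/mol in free energy (low modes after Grimme, 1 M) above the reactant at its lowest located minimum at ωB97M-V/def2-TZVP//B3LYP-D3(BJ)/def2-SVP in the gas phase.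

The step ends with a 5.1 kcal/mol reaction energy in electronic energy between the minima at the two ends of the path at ωB97M-V/def2-TZVP//B3LYP-D3(BJ)/def2-SVP in the gas phase. The path shows a 10.7 kcal/mol reaction energy in electronic energy between the minima at the two ends of the path at B3LYP-D3(BJ)/def2-SVP in the gas phase. The products have a 6.7 kcal/mol reaction energy in electronic energy between the separate, relaxed molecules of the two sides at ωB97M-V/def2-TZVP//B3LYP-D3(BJ)/def2-SVP in the gas phase. The blind forecast of -6.0 kcal/mol for the reaction energy in electronic energy between the separate, relaxed molecules of the two sides at ωB97M-V/def2-TZVP//B3LYP-D3(BJ)/def2-SVP in the gas phase came out 12.7 kcal/mol too low.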